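How high is the barrier of the step `CO[C:8](/[CH:6]=[CH:7]\[CH:3]=[CH:1]/[CH3:5])=[CH:9]\F>>CO/[C:8](=[CH:6]/[CH:7]=[CH:3]\[CH:1]=[CH2:5])[CH2:9]F`, counted in each kind of energy and at each level on hand?

C5 is a methyl carbon that carries H5 and is joined to the chain at C1. C9 carries fluorine and one hydrogen, and C8 next to it carries the methoxy group. H5 moves from one end of the chain to the other: the C5-H5 bond breaks and the H5-C9 bond forms. The step drawn here, read from left to right, is a [1,7]-sigmatropic hydrogen shift.

The forecaster reasoned that the cis geometry of the chain should let it coil into a helix for the transfer. It thought the methoxy group and the fluorine should polarise the accepting end and lower the barrier a little. For the overall energy, the forecaster expected the loss of alkene substitution and of vinyl fluoride conjugation to cost something. It thought fluorine on a saturated carbon should pay part of that back. The forecaster concluded that the balance should lie close to even and slightly against the product.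

Energies come next, and barriers are counted from the reactant at its lowest located minimum; unless something else is named they are given in electronic energy, in the gas phase, at ωB97M-V/def2-TZVP//B3LYP-D3(BJ)/def2-SVP. The calculation gives a barrier of 28.4 kcal/mol in electronic energy above the reactant at its lowest located minimum at ωB97M-V/def2-TZVP//B3LYP-D3(BJ)/def2-SVP in the gas phase. The blind forecast of 24.0 kcal/mol for the barrier in electronic energy above the reactant at its lowest located minimum at ωB97M-V/def2-TZVP//B3LYP-D3(BJ)/def2-SVP in the gas phase was 4.4 kcal/mol too low.

Zero-point energy comes in first, with a barrier of 26.0 kcal/mol in electronic energy with zero-point energy above the reactant at its lowest located minimum at ωB97M-V/def2-TZVP//B3LYP-D3(BJ)/def2-SVP in the gas phase. The enthalpy of activation is the enthalpy difference between the saddle point and the reactant. For this quantity the step has a barrier of 24.9 kcal/mol in enthalpy above the reactant at its lowest located minimum at ωB97M-V/def2-TZVP//B3LYP-D3(BJ)/def2-SVP in the gas phase. The harmonic treatment then yields a barrier of 28.9 kcal/mol in free energy (harmonic, 1 atm) above the reactant at its lowest located minimum at ωB97M-V/def2-TZVP//B3LYP-D3(BJ)/def2-SVP in the gas phase. The treatment of the low modes yields a barrier of 27.6 kcal/mol in free energy (low modes after Grimme, 1 atm) above the reactant at its lowest located minimum at ωB97M-V/def2-TZVP//B3LYP-D3(BJ)/def2-SVP in the gas phase. The other standard state brings a barrier of 27.6 kcal/mol in free energy (low modes after Grimme, 1 M) above the reactant at its lowest located minimum at ωB97M-V/def2-TZVP//B3LYP-D3(BJ)/def2-SVP in the gas phase.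

The level of theory is the next question. With the saddle point and the minima on both sides kept as optimised at B3LYP-D3(BJ)/def2-SVP, the barrier in electronic energy above the reactant at its lowest located minimum in the gas phase comes to 23.4 kcal/mol at B3LYP-D3(BJ)/def2-SVP, 24.4 kcal/mol at B3LYP-D3(BJ)/6-31G(d), 24.0 kcal/mol at B3LYP-D3(BJ)/def2-TZVP, 25.0 kcal/mol at ωB97X-D/def2-SVP and 28.4 kcal/mol at ωB97M-V/def2-TZVP.

A solvent model comes last. Going from the gas phase to the SMD (solvation model based on density) continuum model of acetonitrile at B3LYP-D3(BJ)/def2-SVP, in electronic energy, moves the barrier, counted from the reactant at its lowest located minimum, by 0.9 kcal/mol, which counts as about the same.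

The step leads to the product. The path ends with a reaction energy in electronic energy between the minima at the two ends of the path at ωB97M-V/def2-TZVP//B3LYP-D3(BJ)/def2-SVP in the gas phase that comes to -2.0 kcal/mol. The step has a reaction energy in electronic energy between the separate, relaxed molecules of the two sides at ωB97M-V/def2-TZVP//B3LYP-D3(BJ)/def2-SVP in the gas phase that comes to -4.0 kcal/mol. The blind forecast of 1.0 kcal/mol for the reaction energy in electronic energy between the separate, relaxed molecules of the two sides at ωB97M-V/def2-TZVP//B3LYP-D3(BJ)/def2-SVP in the gas phase was 5.0 kcal/mol too high.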